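`[Rh+2:5]<-1<-2<-3<-4(<-[n:6]5c(ccc6cccnc65)-c5cccc[cH:1]5)([O:4]C(C)=[O:2])<-[c]5(C)[c]4([c-]1([c]2(C)[c]53C)C)C`

Our organic partner is a phenylnaphthyridine, bound to Rh5 through the ring nitrogen N6, while the second ring nitrogen stays off the metal. The phenyl ring hangs on the carbon next to N6, and its ortho carbon C1 carries H1. Let us put the step for this phenylnaphthyridine rhodium complex on the board: `[Rh+2:5]<-1<-2<-3<-4(<-[n:6]5c(ccc6cccnc65)-c5cccc[cH:1]5)([O:4]C(C)=[O:2])<-[c]5(C)[c]4([c-]1([c]2(C)[c]53C)C)C>>[Rh+2:5]<-1<-2<-3<-45(<-[n:6]6c7c(cccn7)ccc6-c6[c:1]5cccc6)(<-[c]5([c]1([c-]2([c]3([c]45C)C)C)C)C)<-[O:4]=C(C)[OH:2]`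

The source of both geometries and energies is OrbMol v2 (a neural network potential). In the starting complex Rh5 carries pentamethylcyclopentadienyl and acetate. We see O4 sitting on Rh5, while O2 is the free oxygen of that same group. The whole is a singly charged cation, taken without a counterion. As drawn, Rh5-C1 and H1-O2 form, and C1-H1 breaks. The step is a carbon-hydrogen cleavage at rhodium in which a bound carboxylate takes the hydrogen. Opening the carboxylate chelate comes before this step and is not in the barrier.

The board leaves us several questions. How far has C1 travelled toward the metal when H1 is in transit? Is H1 shared between C1 and O2 at the saddle, and does it move along a straight line? Does O4 stay on Rh5 throughout, and does N6 hold its place? What does the step cost, and does it run downhill?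

We take the shape first. At the start Rh5-C1 is 2.68 Å, at the saddle point 2.22 Å, at the end 2.04 Å. C1-H1 passes from 1.09 Å at the start to 1.34 Å at the saddle point. At the saddle point H1-O2 is 1.32 Å, at the end 0.98 Å. The angle C1-H1-O2 measures 164° at the transition state. Rh5-O4 passes from 2.04 Å at the start to 2.10 Å at the saddle point and to 2.18 Å at the end. Rh5-N6 is 2.13 Å at the start, 2.12 Å in the transition structure and 2.10 Å at the end. The angle O4-Rh5-C1 measures 101° in the transition state. The angle N6-Rh5-C1 is 77° at the saddle and 78° at the end. At the end, C1 and N6 both sit on Rh5 in one chelate ring, and O4 keeps the acetic acid on the metal.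

Now we turn to the energies. OrbMol v2 approximates ωB97M-V/def2-TZVPD, and a small network trained at that level on like steps corrected the electronic energies. The electronic energies contain no zero-point energy, and a hydrogen moves in this step. Gas-phase electronic energy is meant, measured from the starting minimum. We locate a saddle point 8.0 kcal/mol above the start. One starting conformer stands behind the barrier. The step ends 7.6 kcal/mol below its start, and we count 15.6 kcal/mol for the reverse step.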